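The forecaster thought at once of a four-membered ring. To the forecaster, the hydroxyl oxygen would swing with its hydrogen from one carbon to the other within a single saddle point. The forecaster reasoned that a ring of this size should give poor orbital overlap, and it reasoned that the climb should suffer for it. The forecaster argued that the amino group would feed electrons into the carbonyl group, so that the carbonyl carbon should be a weaker target for the incoming oxygen. The forecaster held that this should add to the barrier. On the other side of the ledger, the forecaster judged that the hydroxyl oxygen should serve as a reasonable internal nucleophile, and it thought that the methyl group would steady the developing carbonyl group. From that balance the forecaster guessed its barrier.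

For the geometry, the forecaster expected the new bond to the carbonyl carbon to be still long, since it thought that the addition would only have begun. The forecaster expected the old ester-type bond to be clearly stretched but still holding. The forecaster reasoned that bond making and bond breaking should be in rough balance, and it guessed a central transition state.

Now the structures themselves. The reactant is `C[CH:2]([OH:1])[O:7][C:5](N)=O`, and the products are `C[CH:2]=[O:7]` and `N[C:5](=O)[OH:1]`. C2 carries a methyl group, the hydroxyl oxygen O1 and the oxygen O7. O7 ties C2 to C5, the carbon that holds the amino group and the carbonyl oxygen. Between reactant and products C5-O1 forms, C5-O7 breaks and C2-O1 breaks. C2-O7 rises to a double bond. The four reacting atoms C2, O1, C5 and O7 make up the ring at the saddle point.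

How long are the changing bonds there? The calculation gives 1.73 Å for C5-O1 and 1.95 Å for C5-O7 and 1.69 Å for C2-O1 at the transition state. Lengths are one measure of a bond, and bond orders are another. For these, the charges are IAO charges and the bond orders are of Wiberg's kind, in the IAO basis, at B3LYP-D3(BJ)/def2-SVP on the data set's geometries. On how far each bond has come, the calculation says that C5-O1 has made 48% of its change in bond order at the transition state, and C5-O7 has made 70% of its change in bond order. For the third bond, C2-O1 has made 42% of its change in bond order. As an average, the three forming and breaking bonds have made 53% of their change in bond order on average. The bond that stays in the aldehyde shows a bond order of 1.28 for C2-O7 in the calculation.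

What does this ring cost? A word on conventions: energies are given in electronic energy at B3LYP-D3/TZVP in the gas phase, unless something else is named, and a barrier is counted from the reactant as the data set optimised it on its own. The energies are the RGD1 data set's own, at B3LYP-D3/TZVP; the set assigned the saddle point to this reaction with a trained classifier and reports no path followed from it at a DFT level; bond orders and charges are ours, at B3LYP-D3(BJ)/def2-SVP on the data set's geometries. The calculation gives a barrier of 61.5 kcal/mol in electronic energy at B3LYP-D3/TZVP in the gas phase (above the reactant as the data set optimised it on its own). For the balance between the two sides it gives a reaction energy of 19.6 kcal/mol in electronic energy at B3LYP-D3/TZVP in the gas phase (between the molecules of the two sides, each as the data set optimised it on its own). For the way back, from aldehyde and carbamic acid, it gives a reverse barrier of 42.0 kcal/mol in electronic energy at B3LYP-D3/TZVP in the gas phase (above the separate products, each as the data set optimised it on its own).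

That leaves the guesses, item by item. On the height: the blind forecast of 36.0 kcal/mol for the barrier in electronic energy at B3LYP-D3/TZVP in the gas phase (above the reactant as the data set optimised it on its own) came out 25.5 kcal/mol too low. On the new bond: the blind forecast of 1.95 Å for C5-O1 at the transition state came out 0.22 Å too long. On the bond to O7: the forecast of 1.75 Å for C5-O7 came out 0.20 Å too short. On the place of the saddle point: the blind forecast that the transition state would be central holds: this is a central transition state.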